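`C[N-:1][N+:4]#[C:7]C(F)(F)F.N#C[C:8](C#N)=[CH2:9]>>C[N:1]1[N:4]=[C:7](C(F)(F)F)[C:8](C#N)(C#N)[CH2:9]1`

`CC[C:7]#[N+:4][N-:1]C.N#C[C:8](C#N)=[CH2:9]>>CC[C:7]1=[N:4][N:1](C)[CH2:9][C:8]1(C#N)C#N`

The pair shown is made of two reactions of a single class: each time, from left to right as drawn, a 1,3-dipolar cycloaddition of a nitrile imine to an alkene.

The single change is the group on C7: trifluoromethyl in the trifluoromethyl member, ethyl in the ethyl member. As a chemist at the drawing board, I read both reactions the same way. The left-hand side holds two separate molecules. One is the nitrile imine, an open chain with a triple bond between C7 and N4, a positive charge on N4, a negative charge on N1 and a methyl group on N1. The other is the alkene, with a double bond between C8 and C9, two cyano groups on C8 and a methylene end at C9. The right-hand side holds one neutral molecule, a five-membered ring of N1, N4, C7, C8 and C9. It has two bonds that the left-hand side lacks: C7-C8 and N1-C9. No bond is lost outright. C7-N4 drops to a double bond, and C8-C9 drops to a single bond. The changed group sits directly on C7, an atom whose bonds change: at the end of the open chain on the left, on a ring atom on the right.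

The four numbers rest on the structures optimised at B3LYP-D3(BJ)/def2-SVP, on which the harmonic frequencies are computed at the same level; lower means further towards the negative; at 1.0 kcal/mol or less apart, two reaction energies are too close to call; one definition serves both members: right-hand side less left-hand side, taken between the separate, relaxed molecules of the two sides; only the kind of energy changes; level and medium stay B3LYP-D3(BJ)/def2-SVP and the gas phase; the conditions behind a free energy are an ideal gas at 1 atm for each molecule, and 298.15 K; two molecules end as one in both reactions: translation and rotation are given up for vibration, a loss of entropy that the free energy counts and the electronic energy does not.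

In electronic energy the reaction energy of the trifluoromethyl member is -59.7 kcal/mol and that of the ethyl member -60.7 kcal/mol; neither is named as the lower, since 1.0 kcal/mol is too close to call.

In free energy, -40.7 kcal/mol is computed as the reaction energy of the trifluoromethyl member, -42.0 kcal/mol as that of the ethyl member; the two differ by 1.3 kcal/mol, with the ethyl member the lower.

Run the ethyl member's reaction forwards and the trifluoromethyl member's backwards, on paper: the energy of that exchange is the ethyl member's reaction energy less the trifluoromethyl member's.

The trifluoromethyl member's reaction energy shifts by +19.0 kcal/mol between electronic energy and free energy; the ethyl member's shifts by +18.7 kcal/mol; with its sign, the difference is -1.0 kcal/mol before and -1.3 kcal/mol after the change, 0.3 kcal/mol apart.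

For this class the count runs over 149 pairs, which draw on 178 reactions: this change of the kind of energy shifts a reaction energy by 19.2 kcal/mol and the difference within a pair by 0.4 kcal/mol, median sizes; in eight pairs out of ten the difference changes by at most 0.8 kcal/mol; for the 101 pairs that can be ranked in electronic energy, the ranking in free energy is the same in 93, reversed in none and too close to call in 8; this pair is one of the pairs counted for the class.

If a further pair from the class is to be judged, the difference in free energy can be put equal to the one in electronic energy, a rule that is off by 0.8 kcal/mol or less eight times out of ten; of the 101 ranked pairs the ranking survives in 93; for a single reaction energy the median shift is 19.2 kcal/mol: at least twice a difference's 0.4 kcal/mol; agreement between the two settings is counted; the accuracy of the harmonic treatment is a separate matter.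

This pair: a change of 0.3 kcal/mol in the difference, within the 0.8 kcal/mol that covers eight pairs in ten; the call is too close in electronic energy; in free energy the lower reaction energy belongs to the ethyl member.

How often such an estimate holds was counted on some computed cases of the class; for further cases it may hold less often.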